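`CN(C)C(=O)[C@H:2]([O:6][C:3](C)=[O:7])[CH3:1]>>C[C:3]([OH:7])=[O:6].CN(C)C(=O)[CH:2]=[CH2:1]`

As drawn, an acetate ester sits on the carbon next to a dimethylamide carbonyl, and that carbon also bears a methyl group. The products are acetic acid and an acrylamide. H1-O7 forms, while H1-C1 and C2-O6 break. The reacting atoms make a ring of six atoms at the transition state.

For the acid and the alkene, the product end of the path is one complex in which the product molecules lie side by side.

Reactant end of the path, transition state, product end: in that order, the named atoms' IAO charges, at B3LYP-D3(BJ)/def2-SVP, in e: H1 0.13, 0.27, 0.36; C1 -0.39, -0.44, -0.24; C2 0.05, 0.04, -0.19; O6 -0.36, -0.49, -0.48; C3 0.52, 0.54, 0.54; O7 -0.44, -0.46, -0.46.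

O6 is the single-bonded oxygen of the acetate, the one that links the acyl carbon to the stereocentre. In the calculation, among the named atoms O6 has become more negative by 0.13 e on the way to the transition state, more than any other.

H1 is a hydrogen of the methyl group beside the stereocentre, and in the acid it stands on the former carbonyl oxygen. By the computed charges, the largest shift toward positive charge among the named atoms on the way to the transition state is H1's: 0.14 e.

The Wiberg bond orders (IAO basis, at B3LYP-D3(BJ)/def2-SVP) of the bonds that change, again at the reactant end of the path, the transition state and the product end: H1-O7 0.00, 0.34, 0.83; H1-C1 0.96, 0.49, 0.00; C2-O6 0.90, 0.34, 0.00; C1-C2 1.02, 1.37, 1.93; O6-C3 1.07, 1.41, 1.76; C3-O7 1.79, 1.44, 1.10.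

C2-O6 is the link from the stereocentre to the acetate, and H1-O7 is the new bond of the acid's hydroxyl group. The computed orders show that at the transition state C2-O6, which breaks, has gone through 63% of its change in bond order, the most among the bonds that form or break, and H1-O7, which forms, through 41%, the least.

Over the bonds that form or break (H1-O7, H1-C1 and C2-O6), and not over those that only change their order, the synchronicity at the transition state comes to 0.88; at 1 all of them would have gone through the same share of their change in bond order.

Reactant end of the path, transition state, product end: in that order, the sum of the Wiberg orders of the changing bonds that end at one atom: O6 (C2-O6 and O6-C3): 1.97, 1.75, 1.76, the transition state's neither the lowest nor the highest of the three by as much as 0.10; H1 (H1-O7 and H1-C1): 0.96, 0.83, 0.83, the transition state's neither the lowest nor the highest of the three by as much as 0.10.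

For the loss of acetic acid through this six-membered ring of reacting atoms the calculation gives a 52.1 kcal/mol barrier in electronic energy above the reactant at its lowest located minimum at ωB97M-V/def2-TZVP//B3LYP-D3(BJ)/def2-SVP in the gas phase.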